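Bonds to make and break in `C[Se@:2](=[O:5])[C:3]1(C2CCCC2)CC[CH2:9]1>>C[Se:2][OH:5].C1CCC([C:3]2=[CH:9]CC2)C1`: H9-O5 forms, H9-C9 breaks, C3-Se2 breaks. The step drawn here, read from left to right, is a selenoxide syn elimination.

Now the reactant, atom by atom, for my own later reference. Se2 is a stereocentre and carries three groups as drawn: a methyl group, O5 on a double bond, and C3. C3 is a ring carbon of a cyclobutane and has no hydrogen on it: its four bonds go to Se2, to a cyclopentyl group, to C9, and to the other ring methylene beside it. C9 is a ring methylene too, carrying H9 and one further hydrogen. O5 carries no hydrogen in the reactant and is bonded to Se2 alone. The atoms in play make an open chain: H9 on C9, C9 on C3, C3 on Se2, Se2 on O5. One molecule goes in and two come out.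

One product is `C[Se:2][OH:5]`, a selenenic acid: O5 now bears the former H9, and Se2 has two single bonds, to the methyl group and to O5. The other is `[CH:9]1=[C:3](C2CCCC2)CC1`, a cyclobutene: C9-C3 rises to a double bond, C3 bears no selenium, and C9 has one hydrogen.

The class here is one where one molecule passes through the saddle point; the barriers stand above the reactant at its lowest located minimum, and B3LYP-D3(BJ)/def2-SVP supplied energies, geometries and harmonic frequencies, for an ideal gas at 298.15 K and 1 atm. Three terms lead from the electronic barrier to the free energy of activation: zero-point energy, thermal enthalpy, and minus the temperature times the entropy, each as a change. This step's barrier goes from 20.2 kcal/mol in electronic energy to 16.2 kcal/mol in free energy: by -4.0 kcal/mol. -3.6 kcal/mol is the median correction over 158 of the class's steps, and -4.4 kcal/mol to -2.9 kcal/mol holds four in five of them; the step told here lies inside that range. The electronic barrier of a further step, lowered by 3.6 kcal/mol, estimates the barrier in free energy; the margin, 0.8 kcal/mol, was enough for at least four in five counted steps. Here: 20.2 kcal/mol less 3.6 kcal/mol leaves 16.6 kcal/mol, against 16.2 kcal/mol computed: 0.4 kcal/mol apart, inside the margin. B3LYP-D3(BJ)/def2-SVP puts this step's electronic barrier too low: on the same geometries ωB97M-V/def2-TZVP gives 28.0 kcal/mol.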